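`C[CH2:9][CH:5](C)[NH:4][NH:3]N`

Let us start with what stands on the board, at the atoms that will matter. C5 is a secondary carbon: it carries a methyl group, one hydrogen, N4 and the methylene carbon C9, and C9 in turn carries a methyl group of its own. N4 sits between C5 and N3 and keeps one hydrogen. N3 carries an amino group and the hydrogen H3, so a chain of three nitrogens runs from N4 through N3 to the amino nitrogen.

Here is the step as drawn: `C[CH2:9][CH:5](C)[NH:4][NH:3]N>>C[CH-:5]/[NH+:4]=[N:3]\N.C[CH3:9]`.

Now we count across the arrow. C9-H3 forms, C5-C9 breaks and N3-H3 breaks, so H3 passes from nitrogen to carbon and C9 leaves with it as ethane, `C[CH3:9]`. N4-N3 rises to a double bond in the drawn fragment `C[CH-:5]/[NH+:4]=[N:3]\N`, with a formal positive charge on N4 and a formal negative charge on C5. In that fragment N3 keeps its amino group, N4 keeps its hydrogen, and C5 keeps its methyl group and its hydrogen. At the transition state the reacting atoms form a ring of five atoms: H3, N3, N4, C5 and C9.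

What would the structures alone lead us to think? The forecaster reasoned that the methyl group on C5 would stabilize a carbanion only weakly. It thought that the amino group on N3 would help the positive end a little. The forecaster argued that no strong acceptor would be there to hold the negative charge on C5. It concluded that cleaving a saturated carbon-carbon bond to deposit charge on an unstabilized carbon would be very costly, and it reasoned that the hydrogen moving from nitrogen to carbon would not gain enough to compensate. The forecaster expected that cost to show in the barrier. It expected a late transition state with the hydrogen mostly transferred. The forecaster pictured the carbon-carbon bond loosening first so that C9 could accept H3. It expected N3-H3 to change before C9-H3. It reasoned that the path would run in two stages through a single transition state.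

Three things are worth asking of the path: where the saddle point lies, what its height is, and how the changes in the bonds are spaced along the way. We need our terms for that. What follows is electronic energy at B3LYP-D3(BJ)/def2-SVP in the gas phase wherever nothing else is named, with each barrier counted from the minimum at the reactant end of the path. By bond order is meant the Wiberg bond order in the IAO basis, by charge the IAO charge.

Where does the transition state lie? The transition state comes at 64% of the stretch of the path in which the bonds change. Let us stop there and look at the two bonds to H3 and at C5-C9. 64% into the stretch of the path in which the bonds change, the electronic energy at B3LYP-D3(BJ)/def2-SVP in the gas phase stands at 62.8 kcal/mol above the minimum at the reactant end of the path; C9-H3 is 1.48 Å long (bond order 0.41), C5-C9 is 2.49 Å long (0.34), N3-H3 is 1.23 Å long (0.53).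

How high is that saddle point? The climb comes out as a barrier of 62.8 kcal/mol in electronic energy above the minimum at the reactant end of the path at B3LYP-D3(BJ)/def2-SVP in the gas phase. Alongside comes a barrier of 69.6 kcal/mol in electronic energy above the minimum at the reactant end of the path at ωB97M-V/def2-TZVP//B3LYP-D3(BJ)/def2-SVP in the gas phase. As to the height, the blind forecast of 62.0 kcal/mol for the barrier in electronic energy above the minimum at the reactant end of the path at B3LYP-D3(BJ)/def2-SVP in the gas phase was 0.8 kcal/mol too low, which counts as a hit. The blind forecast that the transition state would be late does not hold: judged by how far the bond changes have come, the transition state is central.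

What about the bonds, taken one at a time? C5-C9 reaches half of its change at 56% of the stretch of the path in which the bonds change; C9-H3 reaches half of its change at 66% of that stretch; N3-H3 reaches half of its change at 67% of that stretch. At the transition state, C5-C9 is further along than N3-H3.

Next we want the shape of the whole thing. The blind forecast that the path would run in two stages does not hold: the path runs in one stage. Regarding the two bonds to the moving hydrogen, the forecast that N3-H3 would change before C9-H3 along the path stays open: the calculation does not settle it.

Now we go to the far side of the stretch, with the same three bonds in view. 99% into the stretch of the path in which the bonds change, the electronic energy at B3LYP-D3(BJ)/def2-SVP in the gas phase stands at 37.7 kcal/mol above the minimum at the reactant end of the path; C9-H3 is 1.10 Å long (bond order 0.89), C5-C9 is 2.69 Å long (0.03), N3-H3 is 1.80 Å long (0.07). The point at 99% of that stretch is not the path's end: its energy stands 19.9 kcal/mol above the minimum at the product end of the path. The calculation gives a 17.8 kcal/mol reaction energy in electronic energy between the minima at the two ends of the path at B3LYP-D3(BJ)/def2-SVP in the gas phase. On the same geometries the more reliable ωB97M-V/def2-TZVP gives this step a reaction energy of +25.3 kcal/mol.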